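Notes to self on an acetyl shift. The forecaster could see the two structures, the list of bonds that change, the method and the medium. It could see no energy, no length and no bond order from the calculation.

The step is `C=[C:3]([C:5](C)=O)/[C:4](C)=[CH:8]\C>>C=[C:3]=[C:4](C)[C@H:8](C)[C:5](C)=O`. In the reactant `C=[C:3]([C:5](C)=O)/[C:4](C)=[CH:8]\C` the acetyl carbon C5 sits on C3. C3 also carries a terminal methylene group and is joined to C4. C4 bears a methyl group and is double-bonded to C8. In the product `C=[C:3]=[C:4](C)[C@H:8](C)[C:5](C)=O` the acetyl group stands on C8. Reading the drawings: C5-C3 breaks and C5-C8 forms. C3-C4 rises to a double bond, and C4-C8 drops to a single bond. C3 ends up as the middle carbon of an allene. The reacting atoms C5, C3, C4 and C8 make a ring of four atoms at the transition state.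

Now the reasoning from the structures alone. The forecaster reasoned that the migrating carbon would have to bridge C3 and C8 across C4 in that four-membered arrangement. It reasoned that a shift of this kind should be orbitally disfavoured unless the migrating centre inverts, and it thought that a carbonyl carbon could not do that without giving up its pi bonding to oxygen. The forecaster thought that the carbonyl group might help somewhat by spreading charge at C5. A high barrier was therefore expected. For the geometry, the forecaster pictured both partial bonds as stretched beyond single-bond length, and it expected the new bond to be the longer of the two. The forecaster judged that both bonds would be about equally far along, so it expected a central transition state.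

Next, what the calculation gives, geometry first. On the course of the step, the path runs in one stage. The saddle point shows C5-C8 at 1.99 Å and C5-C3 at 1.95 Å at the transition state. For reference, the bond to be given up starts as C5-C3 at 1.52 Å at the reactant end of the path, and the new one ends as C5-C8 at 1.53 Å at the product end of the path.

A convention before the bond orders: by bond order is meant the Wiberg bond order in the IAO basis, by charge the IAO charge, at B3LYP-D3(BJ)/def2-SVP. The saddle point has C5-C8 with a bond order of 0.47 at the transition state and C5-C3 with a bond order of 0.46. The carbon skeleton next to them has C3-C4 with a bond order of 1.31 and C4-C8 with a bond order of 1.22. As a measure of progress, the two forming and breaking bonds have made 52% of their change in bond order on average. The calculation also gives a synchronicity of 0.95 at the transition state.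

The next question is how high the saddle point lies. The convention: barriers are counted from the minimum at the reactant end of the path; unless something else is named they are given in electronic energy, in the gas phase, at ωB97M-V/def2-TZVP//B3LYP-D3(BJ)/def2-SVP. The calculation gives a barrier of 76.4 kcal/mol in electronic energy above the minimum at the reactant end of the path at ωB97M-V/def2-TZVP//B3LYP-D3(BJ)/def2-SVP in the gas phase. Across the whole step it gives a reaction energy of 11.8 kcal/mol in electronic energy between the minima at the two ends of the path at ωB97M-V/def2-TZVP//B3LYP-D3(BJ)/def2-SVP in the gas phase.

Now item by item. On the position of the saddle point: the blind forecast that the transition state would be central holds: the saddle point is central. On the new bond: the blind forecast of 2.28 Å for C5-C8 at the transition state came out 0.29 Å too long. On the bond being given up: the forecast of 2.20 Å for C5-C3 came out 0.25 Å too long. On the barrier: the blind forecast of 46.0 kcal/mol for the barrier in electronic energy above the minimum at the reactant end of the path at ωB97M-V/def2-TZVP//B3LYP-D3(BJ)/def2-SVP in the gas phase came out 30.4 kcal/mol too low.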